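In `C[C:7]([CH3:3])=[C:9](C)[N-:4][N+:5]#[C:6]c1cccc(F)c1>>C[C:7](=[CH2:3])/[C:9](C)=[N:4]\[N:5]=[CH:6]\c1cccc(F)c1`, the two carbons that exchange a hydrogen carry different groups: C3 is the carbon of a methyl group on C7, and C6 bears a phenyl ring with a fluorine meta to the point of attachment. The step drawn here, read from left to right, is a [1,6] shift of hydrogen from a methyl group, cis to the dipole on the far carbon of the vinyl group, to the nitrile carbon of an N-vinyl nitrile imine, giving an azine. This shift is one of two rival steps of this nitrile imine, and this calculation does not show it to beat the other, ring closure to a 4H-pyrazole. The reactant, `C[C:7]([CH3:3])=[C:9](C)[N-:4][N+:5]#[C:6]c1cccc(F)c1`, is neutral overall and carries two formal charges, minus on N4 and plus on N5. The product, `[CH2:3]=[C:7](C)/[C:9](C)=[N:4]\[N:5]=[CH:6]\c1cccc(F)c1`, is an azine with no formal charge and a terminal methylene group at C3. One bond to hydrogen is new on the product side, H3-C6, and one is gone, H3-C3. The atoms C3, C7, C9, N4, N5 and C6 form an open chain of six, with C3 and C6 at its two ends. C3 holds three hydrogens in the reactant and two in the product; C6 holds none in the reactant and one in the product, and that hydrogen, the former H3, stands beside the fluorinated ring. C3-C7 rises to a double bond. C9-N4 also rises to a double bond. C7-C9, drawn double in the reactant, drops to a single bond. N5-C6, drawn triple in the reactant, is drawn double on the product side. In this class one molecule becomes another; for both reaction energies the reactant side's energy is taken off the product side's: a difference between the reactant and the product, each at its lowest located minimum; energies, geometries and harmonic frequencies alike come from B3LYP-D3(BJ)/def2-SVP, gas phase; 298.15 K, every species an ideal gas at 1 atm; the entropy term means minus the temperature times the entropy of the product side less that of the reactant side, so lost entropy shows as a plus. This step's reaction energy: -21.6 kcal/mol in electronic energy, -18.7 kcal/mol in free energy; the correction is +2.9 kcal/mol. Of this correction +0.2 kcal/mol is zero-point energy and thermal enthalpy and +2.7 kcal/mol the entropy term. Over 17,607 computed steps of every class in which one molecule becomes another (up to 26 non-hydrogen atoms), the median of the corrections is +0.1 kcal/mol and four in five fall between -1.6 kcal/mol and +3.1 kcal/mol; for a step whose class is not counted, that gives the rule by the count of molecules: the electronic reaction energy as it stands, margin 3.0 kcal/mol. Counting this class alone, 99 steps give a median correction of +1.4 kcal/mol, four in five between +0.6 kcal/mol and +2.5 kcal/mol; the step told here stands over that range. The class's own rule puts the reaction energy in free energy of a further step of the class at its electronic reaction energy plus 1.4 kcal/mol, margin 1.1 kcal/mol, that range's farthest reach from its median, which covers at least four in five of the counted steps; it is the correction's spread that the margin measures: how accurate the reaction energy is at this level is another matter; the class's margin, 1.1 kcal/mol, is more than half of its median correction's 1.4 kcal/mol: the class's rule tells the sign of the correction rather than its size. Here the rule by the count of molecules leaves -21.6 kcal/mol as it stands, and the calculation gives -18.7 kcal/mol: a gap of 2.9 kcal/mol, inside that rule's margin of 3.0 kcal/mol. Worked with the class's median, -21.6 kcal/mol plus 1.4 kcal/mol comes to -20.2 kcal/mol, which lies 1.5 kcal/mol from the computed -18.7 kcal/mol, outside the class's margin of 1.1 kcal/mol; of the two the class's rule lands nearer. This step's electronic reaction energy is better taken from ωB97M-V/def2-TZVP, which on the same geometries gives -30.0 kcal/mol.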